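Put one new group on a carbon that is about to take on a bond: what happens to the barrier, and which of the two new bonds shows the change at the transition state?

Here is the reaction as drawn for one of our two cases: `C=C[N:6]=[N+:7]=[N-:3].CC(=O)N[C:8](C)=[CH2:2]>>C=C[N:6]1[N:7]=[N:3][CH2:2][C@@:8]1(C)NC(C)=O`. Read it with me. N6 bears the vinyl group, N7 is the central nitrogen of the azide and N3 is the terminal one. Across from them stands the alkene, with C2 as its methylene end and C8 as its substituted carbon. What has to happen? N6-C8 forms and N3-C2 forms, two new bonds, and the product holds a ring of five atoms. C8-C2 drops to a single bond, and N6-N7 drops to a single bond.

Now the change. C8 carries a methyl group and the acetamido group, attached through its nitrogen. Replace the alkene `[CH2:2]=[C:8](C)NC(C)=O` by `[CH2:2]=[C:8](C)C(C)C`, and you have the isopropyl member. The azide stays `C=CN=[N+]=[N-]`, and the methyl group stays on C8. Where does the change sit? On C8 itself, an atom that takes on one of the new bonds, with C2 right next to it. That leaves three questions open for you. Does the barrier respond? Does the new bond at C8 respond, or the one at C2? And where does each reaction end?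

Energies next, with their convention: energies are given in electronic energy at ωB97M-V/def2-TZVP//B3LYP-D3(BJ)/def2-SVP in the gas phase and a barrier is counted from the complex of the two partners, unless something else is named. In the calculation, from the isopropyl member to the acetamido member the barrier in electronic energy above the complex of the two partners at ωB97M-V/def2-TZVP//B3LYP-D3(BJ)/def2-SVP in the gas phase goes up by 1.3 kcal/mol, from 23.2 kcal/mol to 24.5 kcal/mol.

Hold the two transition states side by side, and judge for yourself what they have in common. Where on the path do they sit? The transition state is early in both members. Begin at the carbon with the changed group, at the new bond N6-C8. You need one convention for this: the bond orders are of Wiberg's kind, in the IAO basis, at B3LYP-D3(BJ)/def2-SVP. With that in hand, the two members are about the same in the N6-C8 distance, the share of its change in bond order that N6-C8 has made and the share of its change in bond order that N3-C2 has made, all at the transition state.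

Move to the other new bond, at the methylene end. How long is N3-C2 in each case? N3-C2 at the transition state of the acetamido member, 2.03 Å, is shorter than that bond at the transition state of the isopropyl member, 2.10 Å. Now look inside each member, one distance beside the other. N6-C8 at the transition state of the isopropyl member, 2.23 Å, is longer than N3-C2, 2.10 Å, and N3-C2 at the transition state of the acetamido member, 2.03 Å, is shorter than N6-C8, 2.25 Å.

Where does each step end, once the ring has closed? The reaction energy in electronic energy between the minima at the two ends of the path at ωB97M-V/def2-TZVP//B3LYP-D3(BJ)/def2-SVP in the gas phase for the acetamido member, -24.3 kcal/mol, is higher than that for the isopropyl member, -27.7 kcal/mol.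

Which N3-C2 distance goes with which barrier in this pair?

In this pair the lower barrier in electronic energy above the complex of the two partners at ωB97M-V/def2-TZVP//B3LYP-D3(BJ)/def2-SVP in the gas phase goes with the longer N3-C2 distance at the transition state.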